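`CCC(=O)[C@@H:3]1[CH2:6][C:7](c2ccccc2)=[N:4]1`

The four bonds to watch are C6-C3, C6-C7, N4-C3 and C7-N4, and you can read all of them off this reaction: `CCC(=O)[C@@H:3]1[CH2:6][C:7](c2ccccc2)=[N:4]1>>CCC(=O)/[CH:3]=[N:4]\[C:7](c1ccccc1)=[CH2:6]`. What is the molecule on the left? It is a ring of four atoms, one nitrogen and three carbons, with one carbon-nitrogen double bond in it. As drawn, from left to right, this step is a four-electron ring opening of a 1-azetine.

Start with the reactant and walk around its ring. The ring runs from C3 to C6, on to C7, on to N4 and back to C3. N4 and C7 share the double bond, and C3 and C6 are both saturated. What does each ring atom carry? C3 has one hydrogen and a propanoyl group, whose carbonyl carbon is bonded directly to C3 and bears an ethyl group, and C3 is a stereocentre as drawn. C6 is a methylene carbon with its two hydrogens and no other substituent. C7 carries a phenyl ring. N4 has nothing beyond its two ring neighbours.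

So which bond goes? C6-C3 breaks, the ring bond between the two saturated carbons, and it is the one bond broken in this step. As drawn, no bond forms between atoms that were unbonded. The other three bonds change their order. N4-C3 rises to a double bond. C6-C7 rises to a double bond. C7-N4 drops to a single bond.

What do you have on the right, then? You have an open chain. Read it from the carbonyl end: C3 bears one hydrogen and the propanoyl group and is double-bonded to N4; N4 is single-bonded to C7; C7 holds the phenyl ring and is double-bonded to C6, a methylene group at the end of the chain. C3 is no longer a stereocentre. As drawn, the propanoyl group on C3 and C7 on N4 stand on the same side of N4-C3. The propanoyl, ethyl and phenyl groups change no bond of their own, and in the transition state the propanoyl carbonyl group is s-cis to the forming N4-C3 double bond.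

Now the question for today: how far along the path from the ring to the chain does the saddle point stand, and where does that place this step among its like?

At B3LYP-D3(BJ)/def2-SVP in the gas phase: electronic energies, counted from the minimum at the reactant end of the path; a bond's progress is the share made of its change in Wiberg bond order between the path's two ends. The barrier comes to 33.1 kcal/mol, the reaction energy to +3.9 kcal/mol. The saddle point in numbers: C6-C3 2.15 Å (bond order 0.51). The 284 steps of its class, computed alike, have a median of 46% for how far the breaking bond has come at the saddle point, and eight of ten lie between 44% and 50%; here it is 50%: this step lies at the upper edge of that span, within a point of its end. Of these steps the half with a reaction energy of -6.2 kcal/mol or under has its saddle points at a median of 45%, the other half at 47%: in this class the bonds have come less far at the saddle points of the more downhill steps; this step is of the less downhill half. Beside two other classes computed alike, from the most downhill on, each with its median reaction energy and the median of how far the bonds have come at its saddle points: an addition of a singlet carbene to an alkyne (a cyclopropene forms), 45 steps: -66.8 kcal/mol, 26%; a transfer of two hydrogens from an amine borane to a carbonyl group, 97 steps: -15.3 kcal/mol, 38%; this step's class, 284 steps: -6.2 kcal/mol, 46%. In this step's class the bonds have come within 4 points of the class's median in eight of ten or more of the steps: so much to allow for on a next step of the class; less far the more downhill that next step is.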